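Let us put the reactant on the board, `NC[C:7](C[CH2:9][CH2:8][OH:4])=[O:2]`, and read off what sits where. C7 is a ketone carbon, double-bonded to O2. On one side it carries an aminomethyl group. On the other side a chain of three methylene groups runs out to a hydroxyl group. The far end of that chain holds C9, then C8, then O4 with its hydrogen H4. The products are `[O:4]=[CH2:8]` and `NC[C:7]1([OH:2])C[CH2:9]1`.

Which bonds must change? O4-H4 breaks and O2-H4 forms, so the hydrogen passes from one oxygen to the other. C8-C9 breaks, which sets C8 and O4 free as a molecule of their own. C9-C7 forms, and with the unlabelled methylene between C9 and C7 a three-membered ring closes. C8-O4 rises to a double bond, and C7-O2 drops to a single bond. Counting round, H4, O4, C8, C9, C7 and O2 make a ring of six reacting atoms.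

What would one expect from the drawing alone? The forecaster reasoned that a carbon-oxygen double bond is given up for a single one and that an ordinary carbon-carbon bond is given up for one in a small ring. It reasoned that the products should therefore lie above the reactant, so the transition state should be late. The forecaster thought that cutting a carbon-carbon bond in a neutral six-atom cycle while closing a three-membered ring should make the barrier very high. For the hydrogen, it expected the bond to the donor oxygen to lengthen first, with the new bond to the carbonyl oxygen expected to tighten only afterwards. The forecaster pictured the hydrogen shift and the carbon-carbon cleavage as coming early, and it expected the ring closure to trail, so that the path would run in two stages over one saddle.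

Now we walk the path. Two conventions before we start: what follows is electronic energy at B3LYP-D3(BJ)/def2-SVP in the gas phase wherever nothing else is named, with each barrier counted from the minimum at the reactant end of the path. And by bond order is meant the Wiberg bond order in the IAO basis, by charge the IAO charge.

We stop at a place on the way up and look at the four bonds that form or break. The calculation gives this much: 25% into the stretch of the path in which the bonds change, the electronic energy at B3LYP-D3(BJ)/def2-SVP in the gas phase stands at 27.0 kcal/mol above the minimum at the reactant end of the path; C9-C7 is 2.23 Å long (bond order 0.07), O2-H4 is 1.60 Å long (0.11), C8-C9 is 1.67 Å long (0.95), O4-H4 is 0.98 Å long (0.75).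

Next we look at the top of the profile, with our eyes on where H4 stands between its two oxygens and on the two carbon-carbon distances at C9. There the calculation places the molecule as follows: 65% into that stretch the energy stands at 63.9 kcal/mol; C9-C7 is 1.90 Å long (bond order 0.46), O2-H4 is 1.09 Å long (0.55), C8-C9 is 2.10 Å long (0.46), O4-H4 is 1.34 Å long (0.31).

Where on the path is that summit? On the position: the blind forecast that the transition state would be late holds: judged by how far the bond changes have come, the transition state is late.

How do the four bonds stand relative to each other there? For the ring closure against the new bond to hydrogen, at the transition state, C9-C7 is less advanced than O2-H4. For the two bonds to H4, at the transition state, O4-H4 and O2-H4 are about equally far along.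

On the sequence of the hydrogen shift: the blind forecast that O4-H4 would change before O2-H4 along the path stays open: the calculation does not settle it.

On the shape of the path: the forecast that the path would run in two stages does not hold: along the path the bonds change in one stage.

What remains is the height. The calculation gives a 63.9 kcal/mol barrier in electronic energy above the minimum at the reactant end of the path at B3LYP-D3(BJ)/def2-SVP in the gas phase. On the same geometries the second method gives a 67.5 kcal/mol barrier in electronic energy above the minimum at the reactant end of the path at ωB97M-V/def2-TZVP//B3LYP-D3(BJ)/def2-SVP in the gas phase. On the height: the blind forecast of 60.0 kcal/mol for the barrier in electronic energy above the minimum at the reactant end of the path at B3LYP-D3(BJ)/def2-SVP in the gas phase came out 3.9 kcal/mol too low.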